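How high is the barrier for this step? I start from the drawing.

`Cn1cc(Cc2[nH]c3ccccc3c2[CH:7]=[O:6])c2ccccc21.[MnH:3]<-1<-2(<-[C-]#[O+])(<-[C-]#[O+])<-[P:1](C)(CC[NH:5]2CC[P:2]1(C)C)C>>Cn1cc(Cc2[nH]c3ccccc3c2[CH2:7][O-:6])c2ccccc21.[Mn+:3]<-1<-2(<-[P:1](C)(CC[NH:5]1CC[P:2]2(C)C)C)(<-[C-]#[O+])<-[C-]#[O+]`

In the drawing an arrow marks a bond for which the ligand gives both electrons. The two drawn molecules form one complex at the start. I read the aldehyde first. C7 carries O6 and sits on an indole ring, and that ring keeps a hydrogen on its nitrogen. A methylene link joins it to a second indole, which has a methyl group on its ring nitrogen. In the starting complex Mn3 holds two carbon monoxide ligands and an amine pincer with two dimethylphosphino arms. The pincer grips Mn3 through P1, N5 and P2. H3 sits on Mn3, and H5 sits on N5. In the drawing C7-H3 forms while Mn3-H3 breaks. What happens here is the shift of a hydride from a pincer complex of manganese to a carbonyl group, as far as the ion pair. All three points were calculated with paired spins, as a singlet. The neural network potential OrbMol v2 supplied the energies and coordinates. The drawing also sets the end. In the final form O6 carries the negative charge and Mn3 the positive one.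

The forecaster saw the drawing, the kind of step, the method and a note on the starting form, and no number. The forecaster judged the metal electron-rich, with two phosphine arms and an amine donating strongly, and it took H3 for a good hydride donor. It reasoned that the aldehyde was a poor acceptor, as the indole nitrogen pushes density into the carbonyl group, and that losing this conjugation on reduction would raise both the barrier and the end energy. It expected charge separation to cost dearly, but it reasoned that H5 on the amine would hold the developing alkoxide at O6 and remove much of the penalty. The forecaster therefore expected a moderately uphill step rather than a severely uphill one. It reasoned that the barrier had to exceed that climb, and that the easy collapse of the pair put the saddle point not far above the end. It expected a somewhat late saddle point, with Mn3-H3 stretched and C7-H3 still well above its final length.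

Now the calculation. How far has H3 travelled? C7-H3 is 1.62 Å at the top of the barrier. The forecast of 1.55 Å for C7-H3 at the saddle proved 0.07 Å too short. Mn3-H3 is 1.68 Å at the top of the barrier. For Mn3-H3 at the saddle point the forecast stood at 1.75 Å, 0.07 Å too long. The angle Mn3-H3-C7 measures 147° at the top of the barrier. What does O6 do? At the top of the barrier O6-C7 stands at 1.25 Å. O6···H5 is 1.81 Å at the top of the barrier. At the top of the barrier N5-H5 reads 1.03 Å. What does the pincer do? Mn3-N5 comes to 2.14 Å at the top of the barrier. At the top of the barrier Mn3-P2 stands at 2.25 Å, and Mn3-P1 is 2.24 Å at the top of the barrier. I follow the partners to the end. H5 stays on N5, and at the end it holds O6 in an ion pair, and its own move was not followed. Though it is not drawn, at the end H3 is still held by Mn3 as well. No bond lengths are given for the start and the end, as too few were checked.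

Now the energies. OrbMol v2 imitates ωB97M-V/def2-TZVPD; a small network trained at this level on similar steps corrected the electronic energies. I read them in order. Barriers count from the starting minimum, as gas-phase electronic energy. The computation finds an activation barrier of 5.8 kcal/mol. The barrier starts from a single conformer and arrangement of the partners, and a lower one is not ruled out. For the barrier the forecast came to 19.0 kcal/mol, 13.2 kcal/mol too high. Counted from the start, the final form is 3.4 kcal/mol higher. For end minus start the forecast came to 13.0 kcal/mol, 9.6 kcal/mol too high. That leaves a barrier of 2.4 kcal/mol for the way back. One barrier of the step, forward or back, is near the method's error. Zero-point energy is missing from the electronic energies, and a hydrogen moves in this step.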